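Let us start with what is drawn on the board. The diene `Cl[C:4]1=[CH:5][CH:6]=[CH:7]C1` is a five-membered ring; its chlorine sits on C4, one end of the diene, and the other end, C7, carries only a hydrogen. Both ends are joined through the ring's methylene group. The partner `[CH2:1]=[C:3](Br)C(=O)OC` has a bare methylene end, C1, and a carbon, C3, that bears the bromine and the methyl ester group. C4-C1 forms and C7-C3 forms, C5-C6 rises to a double bond, and C4-C5, C6-C7 and C1-C3 each drop to a single bond. The reacting atoms make a ring of six at the saddle point, which is endo with the ester carbonyl group s-cis to the C1-C3 double bond, and we end at the bicyclic product `COC(=O)[C@]1(Br)C[C@]2(Cl)C=C[C@H]1C2`.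

How high would we put the climb with no computer at hand? The forecaster reasoned that a cyclic diene is locked in the shape needed for reaction and should react readily. It reasoned that the ester should make the alkene a willing partner, and that the two halogens should blunt the electronic pairing somewhat. For the reaction energy the forecaster argued that trading two pi bonds for two sigma bonds should release a lot of energy, and that the halogens should take some of that back through lost conjugation.

Now we need a convention: barriers are counted from the separated molecules; unless something else is named they are given in electronic energy, in the gas phase, at ωB97M-V/def2-TZVP//B3LYP-D3(BJ)/def2-SVP. For this saddle point the calculation gives a barrier of 12.6 kcal/mol in electronic energy above the separated molecules at ωB97M-V/def2-TZVP//B3LYP-D3(BJ)/def2-SVP in the gas phase. Against that number, the blind forecast of 17.0 kcal/mol for the barrier in electronic energy above the separated molecules at ωB97M-V/def2-TZVP//B3LYP-D3(BJ)/def2-SVP in the gas phase lies 4.4 kcal/mol over the calculated value. On the other side of the hill we find a -34.5 kcal/mol reaction energy in electronic energy between the separate, relaxed molecules of the two sides at ωB97M-V/def2-TZVP//B3LYP-D3(BJ)/def2-SVP in the gas phase. The blind forecast of -30.0 kcal/mol for the reaction energy in electronic energy between the separate, relaxed molecules of the two sides at ωB97M-V/def2-TZVP//B3LYP-D3(BJ)/def2-SVP in the gas phase lies 4.5 kcal/mol over the calculated value.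

The same saddle point carries other numbers, so let us walk through the kinds of energy. With the vibrations' ground level included we get a barrier of 14.2 kcal/mol in electronic energy with zero-point energy above the separated molecules at ωB97M-V/def2-TZVP//B3LYP-D3(BJ)/def2-SVP in the gas phase. For the thermal step, going from electronic energy to enthalpy at B3LYP-D3(BJ)/def2-SVP in the gas phase moves the barrier, counted from the separated molecules, by 1.0 kcal/mol, which counts as about the same. Next on the board is a barrier of 28.0 kcal/mol in free energy (harmonic, 1 atm) above the separated molecules at ωB97M-V/def2-TZVP//B3LYP-D3(BJ)/def2-SVP in the gas phase. Then the soft vibrations. In the treatment after Grimme each vibration's entropy is placed between that of a harmonic oscillator and that of a free rotor, closer to the rotor the softer the vibration, while zero-point energy and enthalpy stay harmonic. With it we write a barrier of 28.4 kcal/mol in free energy (low modes after Grimme, 1 atm) above the separated molecules at ωB97M-V/def2-TZVP//B3LYP-D3(BJ)/def2-SVP in the gas phase. Changing the standard state as well leaves us with a barrier of 26.6 kcal/mol in free energy (low modes after Grimme, 1 M) above the separated molecules at ωB97M-V/def2-TZVP//B3LYP-D3(BJ)/def2-SVP in the gas phase.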